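`c1csc(C(c2nc([nH][c:8]2[CH2:7]C)O)=O)c1.c12ccccc2C(=O)[N:9]([O:3])C1=O`

The bonds at stake are C7-H7, which breaks, and H7-O3, which forms, in the reaction `c1csc(C(c2nc([nH][c:8]2[CH2:7]C)O)=O)c1.c12ccccc2C(=O)[N:9]([O:3])C1=O>>c1ccc(s1)C(=O)c1[c:8]([nH]c(n1)O)[CH:7]C.c12ccccc2C(=O)[N:9]([OH:3])C1=O`. The drawing shows a hydrogen atom transfer to the phthalimide N-oxyl radical.

Which groups stand beside the reacting atoms? On the side of the substrate, C7 carries a methyl group and a second hydrogen besides H7, and it is bonded to C8. That atom belongs to a five-membered ring containing two nitrogens. The ring also bears a hydroxy group and, on the carbon next to C8, a carbonyl group linked to a thiophene ring. On the side of the phthalimide oxyl, O3 is bonded to N9, and N9 lies between two carbonyl carbons in a five-membered ring fused to a benzene ring. As drawn, the unpaired electron is on O3 in the reactants and on C7 in the products, where O3 carries the former H7 as a hydroxy group. No ring opens or closes in the drawing.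

The structures leave several questions open. How long are the two bonds to H7 at the saddle point? C7-C8 and N9-O3 are each drawn as a single line on both sides of the arrow, so do their lengths differ between the pictures? What is the barrier, and how do the products compare in energy with the reactants?

The transition state has H7-O3 of length 1.26 Å and C7-H7 at 1.30 Å at the saddle. For comparison, the computation finds C7-H7 measuring 1.09 Å at the reactant end of the path and H7-O3 measuring 0.97 Å at the end of the path. The link between C7 and the ring appears in three pictures, with C7-C8 measuring 1.49 Å at the start of the path, C7-C8 measuring 1.44 Å at the transition state and C7-C8 measuring 1.37 Å at the product end of the path. On the other partner, the same three pictures show N9-O3 measuring 1.25 Å at the reactant end, N9-O3 measuring 1.32 Å in the transition state and N9-O3 measuring 1.36 Å at the path's product end.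

That leaves the energies, and one convention covers them: the zero is the two partners' complex, in gas-phase electronic energy. Behind both geometries and energies stands a neural network potential named OrbMol v2. The potential imitates ωB97M-V/def2-TZVPD. A small network taught on like steps at the potential's target DFT level corrected each electronic energy. How high is the step? The optimised transition state gives a barrier of 20.3 kcal/mol. And where do the products lie? The calculation closes the step with an energy change of 2.0 kcal/mol from start to end of the path, the products lying together as one complex. The start is one located arrangement of the partners, in one conformer, which need not be the lowest. Zero-point energy is not part of the electronic energies, and a hydrogen moves in this step.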